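In `N#CC/[CH:3]=[S+:1]/[O-:5]` the carbon C3 carries one hydrogen and a cyanomethyl group, and it is doubly bonded to S1. The sulfur S1 bears a formal positive charge and is singly bonded to O5, which bears a formal negative charge. The chain C3, S1, O5 thus has carbon at one end, oxygen at the other and sulfur in the middle. In `CC(=O)[C:2]#[CH:8]` a triple bond joins C2 and C8. C2 carries an acetyl group, whose carbonyl carbon stands right next to the reacting atom, and C8 carries one hydrogen. The cyano group sits one methylene away from C3, and the acetyl group keeps its carbonyl on both sides of the equation.

The product is drawn as `CC(=O)[C:2]1=[CH:8][C@@H:3](CC#N)[S:1][O:5]1`. Its ring has five atoms: S1 is linked to O5, O5 to C2, C2 to C8, C8 to C3 and C3 back to S1. The two molecules have become one, and the formal charges are gone from the drawing. C3 now has four neighbours: its hydrogen, the cyanomethyl group, S1 and C8. The acetyl group stays on C2, and the hydrogen stays on C8.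

Reading across the equation, two bonds form, C3-C8 and O5-C2. C3-S1 drops to a single bond. C8-C2 is drawn as a triple bond on the left and as a double bond in the ring. The step drawn here, read from left to right, is a 1,3-dipolar cycloaddition of a sulfine (a thiocarbonyl oxide) to an alkyne.

The two new bonds are followed by their lengths and bond orders. Throughout, bond orders are Wiberg bond orders in the IAO basis. Three questions are open. Where on the path does the transition state lie? How high is the barrier? And do the two new bonds change together or one after the other?

For the energies, barriers are counted from the complex of the two partners; unless something else is named they are given in electronic energy, in the gas phase, at B3LYP-D3(BJ)/def2-SVP. The two atom pairs to look at are C3 with C8 and O5 with C2. At 3% of the stretch of the path in which the bonds change the electronic energy at B3LYP-D3(BJ)/def2-SVP in the gas phase is 7.5 kcal/mol above the complex of the two partners, with C3-C8 at 2.57 Å (bond order 0.08), O5-C2 at 2.64 Å (0.05).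

The next place to look at is the saddle point itself. The transition state comes at 33% of the stretch of the path in which the bonds change, and judged by how far the bond changes have come, the transition state is early. For its height the calculation gives a barrier of 14.8 kcal/mol in electronic energy above the complex of the two partners at B3LYP-D3(BJ)/def2-SVP in the gas phase. Beside it stands a barrier of 23.0 kcal/mol in electronic energy above the complex of the two partners at ωB97M-V/def2-TZVP//B3LYP-D3(BJ)/def2-SVP in the gas phase.

Which of the two new bonds has come further at this saddle point? At the transition state, C3-C8 is further along than O5-C2. Each of the two bonds can also be placed on the stretch as a whole: C3-C8 reaches half of its change at 38% of the stretch of the path in which the bonds change, and O5-C2 reaches half of its change at 63% of that stretch. That leaves the question of their sequence and of the form of the path. Along the path C3-C8 changes before O5-C2, and the path runs in one stage.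

The place to look at next lies beyond the saddle point, and the same two atom pairs are again the ones to read. At 76% of the stretch of the path in which the bonds change the electronic energy at B3LYP-D3(BJ)/def2-SVP in the gas phase is 14.9 kcal/mol below the complex of the two partners, with C3-C8 at 1.57 Å (bond order 0.95), O5-C2 at 1.83 Å (0.72). At 76% of that stretch the path is not yet at its end: the energy there lies 48.3 kcal/mol above the minimum at the product end of the path. The step as a whole has a -63.2 kcal/mol reaction energy in electronic energy between the minima at the two ends of the path at B3LYP-D3(BJ)/def2-SVP in the gas phase. Oxidised sulfur needs a larger basis than def2-SVP. With the geometries unchanged, a better level, ωB97M-V/def2-TZVP, gives this step a reaction energy of -52.7 kcal/mol.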